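A: Given these two molecules, what does the step make of them, and what number belongs to it?

B: Begin with the groups at the reacting atoms in `COC(=O)[CH:7]=[N+:8]=[N-:3].[CH2:1]=[S:5]>>COC(=O)[C@@H:7]1[N:8]=[N:3][CH2:1][S:5]1`. The methyl ester group sits on C7, which also carries one hydrogen, and C1 in the other molecule is a methylene end. As drawn, from left to right, this step is a 1,3-dipolar cycloaddition of a diazo compound to a thiocarbonyl group.

The left side holds two molecules. One is the diazo compound, with its chain C7, N8, N3 ending in a positive formal charge on N8 and a negative formal charge on N3. The other is the thiocarbonyl partner, in which C1 is double-bonded to S5 and there are no substituents beyond the two hydrogens on C1. The right side holds one molecule, a five-membered ring containing C7, N8, N3, C1 and S5, and it carries no formal charges. On the product side, two bonds are new: C7-S5 forms and N3-C1 forms. C7-N8 drops to a single bond, and S5-C1 drops to a single bond. C7 is a stereocentre in the product, drawn with one configuration.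

A single level serves throughout, B3LYP-D3(BJ)/def2-SVP in the gas phase, for geometries and harmonic frequencies too; in this class two molecules become one; each reaction energy is the difference between the separate, relaxed molecules of the two sides: what the product side has, less what the reactant side has; each species counts as an ideal gas at 1 atm, 298.15 K. This step has an electronic reaction energy of -28.0 kcal/mol; in free energy it stands at -11.6 kcal/mol: a correction of +16.4 kcal/mol. +13.2 kcal/mol is the entropy term by itself: two freely moving molecules have become one, which trades translation and rotation for vibration; zero-point energy and thermal enthalpy make up the other +3.2 kcal/mol of the correction. Across all classes, over 22,021 computed steps in which two molecules become one (none larger than 28 non-hydrogen atoms), around a median of +18.1 kcal/mol, four in five of the corrections lie from +16.1 kcal/mol to +19.7 kcal/mol; without a class to go by, the estimate is the electronic reaction energy plus 18.1 kcal/mol, give or take 2.0 kcal/mol. The margin is too narrow for some kinds of joining, though, whose correction is only about 15 kcal/mol. Narrowed to this class (71 counted steps) the median correction is +17.6 kcal/mol and four in five fall between +16.5 kcal/mol and +18.5 kcal/mol; the step told here stands under that range. With the class known, add 17.6 kcal/mol to a further step's electronic reaction energy to get the one in free energy, with a margin of 1.1 kcal/mol, as far as that range reaches from the median; the two margins come from how far the corrections scatter; the error of the level itself is in neither. This step by the coarser rule: -9.9 kcal/mol, against -11.6 kcal/mol from the calculation, a gap of 1.7 kcal/mol, inside that rule's margin of 2.0 kcal/mol. By the class's rule the estimate is -28.0 kcal/mol plus 17.6 kcal/mol, or -10.4 kcal/mol: a gap of 1.2 kcal/mol to the computed -11.6 kcal/mol, outside that rule's margin of 1.1 kcal/mol; on this step the class's rule is the closer of the two.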